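The bonds that have to be made and broken are named by the atom labels of the reaction `C[S@@:3](=[O:9])[S:4][CH2:8]c1ncco1>>C[S:3][OH:9].c1coc([CH:8]=[S:4])n1`. As drawn, from left to right, this step is a syn elimination of a thiosulfinate over five centres, giving a thiocarbonyl compound and a sulfenic acid. H8-O9 has to form, while H8-C8 and S4-S3 have to break. In the reactant, S3 is a stereocentre as drawn, and it carries a methyl group, the doubly bonded O9 and S4. S4 links S3 to C8. C8 is a methylene carbon with H8 and a second hydrogen, and its remaining bond runs to the oxazole ring, at the ring carbon between the ring nitrogen and the ring oxygen. At the saddle point the reacting atoms H8, C8, S4, S3 and O9 form a ring of five atoms. On the product side, S3-O9 drops to a single bond, and O9 now bears the former H8 in the sulfenic acid `CSO`. C8-S4 rises to a double bond, and C8 in `[S:4]=[CH:8]c1ncco1` bears one hydrogen, the oxazole ring and S4 as its thiocarbonyl sulfur. Electronic energies in the gas phase, barriers from the reactant at its lowest located minimum; both levels on geometries from B3LYP-D3(BJ)/def2-SVP. This step's barrier is 23.9 kcal/mol at M06-2X/def2-TZVP and 26.3 kcal/mol at ωB97M-V/def2-TZVP: it moves by +2.4 kcal/mol. In its class the 96 steps computed alike have a median move of +2.1 kcal/mol; the middle eight tenths reach from +1.8 kcal/mol to +2.2 kcal/mol: this step lies over the upper end of that span. The barrier at ωB97M-V/def2-TZVP of a next step computed alike is estimated by its barrier at M06-2X/def2-TZVP with the class's median added, give or take 0.3 kcal/mol: eight of ten or more of the steps counted came within the allowance. Two distances for this step: 2.4 kcal/mol between its barriers at M06-2X/def2-TZVP and at ωB97M-V/def2-TZVP as they stand, 0.3 kcal/mol once the median is added (26.0 kcal/mol): the latter is within the allowance; the allowance is the longer of the span's two sides from the median, so a step beyond the end nearer the median can still lie within the allowance. This step is itself among the 96 steps counted.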